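Given the step `CC[N@H+:4](Cc1cc2cc3c(cc2n1C)OCCc1c-3[nH]c(=O)c(C(=O)O)c1O)[C@:8](Oc1ccccc1)(OC(C)(C)C)[O-:10].c1cc[nH:2][c:1](c1)=[O:11]>>[OH:10][C@:8](OC(C)(C)C)(Oc1ccccc1)[N:4](CC)Cc1n(C)c2cc3c(-c4c(c(O)c(C(=O)O)c([nH]4)=O)CCO3)cc2c1.c1[c:1]([OH:11])[n:2]ccc1`, how high is its barrier, and how long are O10-H2 and N2-H2 at its transition state? The forecaster saw the structures, the bonds that change, the level and the medium, and it saw no number of the calculation. The drawing shows a proton relay via 2-pyridone which converts a zwitterionic tetrahedral adduct into the neutral one.

As drawn, N4 of the substrate carries H4, an ethyl group and a positive formal charge, and C8 bears O10 with a negative formal charge, a phenoxy group and a tert-butoxy group. In the pyridone, H2 sits on N2 and O11 is the carbonyl oxygen on C1. Two bonds form, O10-H2 and H4-O11, and two break, N4-H4 and N2-H2. In the products N4 is neutral, O10 carries the former H2, O11 carries the former H4 and N2 bears no hydrogen.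

The forecaster reasoned that the separated charges on N4 and O10 were badly unsupported in the gas phase. It judged that neutralising them should outweigh the cost of forming the hydroxypyridine tautomer, which it mistook for the less favoured one; as a free molecule in the gas phase, that tautomer is slightly more stable than the pyridone. The forecaster concluded that the barrier should be small. It expected the alkoxide oxygen O10 to pull hard on H2, because the charge demand should be greatest there. It expected the saddle point to hold H2 near the midpoint between N2 and O10, as a shared proton. H2 should sit slightly closer to N2, with a small difference between the two distances.

Now the energies. OrbMol v2 (a neural network potential) gave both energies and geometries. The zero is the minimum on the reactant side, with gas-phase electronic energy; in that minimum the molecules form a single complex. The computation shows a reaction energy of 2.1 kcal/mol between the two end minima, where the products stay together as one complex. At this level and between these complexes the step is uphill, so the guess that neutralising the charges would win out did not hold. This step has an 8.0 kcal/mol barrier. The blind guess of 3.5 kcal/mol for the barrier lies 4.5 kcal/mol under the calculated value. Only one starting conformer and arrangement of the partners was followed.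

Now the transition state itself. GFN2-xTB gave the Wiberg bond orders. Around H4 the saddle point shows N4-H4 with a bond order of 0.54 at the transition state and H4-O11 with a bond order of 0.34. Around H2 it shows N2-H2 with a bond order of 0.19 and O10-H2 with a bond order of 0.66. The three bonds between heavy atoms show C8-O10 with a bond order of 1.08, N4-C8 with a bond order of 0.84 and O11-C1 with a bond order of 1.30.

The distances around H4 come next. On the nitrogen side, the reactant has N4-H4 at 1.04 Å at the reactant end of the path, and the saddle point has N4-H4 of length 1.20 Å in the transition structure. On the oxygen side, the saddle point has an H4-O11 length of 1.32 Å in the transition structure, and the product has H4-O11 at 1.00 Å in the path's last minimum.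

Now H2, beginning at the pyridone nitrogen: the reactant has N2-H2 at 1.04 Å at the reactant end of the path, and the saddle point has N2-H2 of length 1.53 Å at the saddle point. The guess of 1.22 Å for N2-H2 is 0.31 Å shorter than the calculated value. At the oxygen of the substrate, the product has O10-H2 at 1.00 Å at the product end, and the saddle point has O10-H2 of length 1.05 Å at the transition state. The guess of 1.28 Å for O10-H2 is 0.23 Å longer than the calculated value. The potential imitates ωB97M-V in def2-TZVPD. A fit to DFT on similar steps lowered the energy of the saddle point by three tenths of a kcal/mol. Zero-point energy is not part of the electronic energies, and a hydrogen moves in this step.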